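`F[C:1]1=[CH:8][C:4](=[O:6])[C:2](=[O:10])[O:3]1>>F[C:1]([CH:8]=[C:4]=[O:6])=[O:3].[C-:2]#[O+:10]`

`CC(=O)N(C)[C:1]1=[CH:8][C:4](=[O:6])[C:2](=[O:10])[O:3]1>>CC(=O)N(C)[C:1]([CH:8]=[C:4]=[O:6])=[O:3].[C-:2]#[O+:10]`

One class holds both reactions shown: taken from left to right as drawn, either one is a loss of carbon monoxide from a furan-2,3-dione to an alpha-oxoketene.

The single change between the two reactions is the group on C1: the fluoro member carries a fluorine atom there, the acetyl(methyl)amino member a nitrogen bearing one methyl and one acetyl group. On the left-hand side of each reaction stands one molecule, a five-membered ring of C1, C8, C4, C2 and O3, with a C1-C8 double bond, O6 doubly bonded to C4 and O10 doubly bonded to C2. On the right-hand side stand two molecules: carbon monoxide, made up of C2 and O10, and an open chain in which C1 carries O3 and is joined to the ketene unit of C8, C4 and O6. The right-hand side has no bond between atoms that are unbonded on the left. Two bonds are gone, O3-C2 and C2-C4, and the ring with them. O3-C1 rises to a double bond, C4-C8 rises to a double bond, and C8-C1 drops to a single bond. C2-O10, drawn double on the left, is drawn triple on the right. The changed group sits directly on C1, an atom whose bonds change, on both sides: a ring atom on the left, the carbonyl carbon of the chain on the right.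

Structures are not part of the comparison: reactants and products are those optimised at B3LYP-D3(BJ)/def2-SVP for both levels; both reaction energies are defined alike: the difference between the separate, relaxed molecules of the two sides, with the left-hand side subtracted; lower means more negative or less positive, and a lower member is named only where the two differ by more than 1.0 kcal/mol; neither the kind of energy nor the medium changes: each number is an electronic reaction energy in the gas phase.

The fluoro member's reaction energy at M06-2X/def2-TZVP amounts to -1.4 kcal/mol, the acetyl(methyl)amino member's to 9.3 kcal/mol; the fluoro member's reaction energy is the lower of the two, by 10.7 kcal/mol.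

At ωB97M-V/def2-TZVP, -2.0 kcal/mol is computed as the reaction energy of the fluoro member, 8.3 kcal/mol as that of the acetyl(methyl)amino member: a difference of 10.3 kcal/mol, and the fluoro member lies lower.

The difference, the acetyl(methyl)amino member's reaction energy less the fluoro member's, is what a formal exchange would cost or give: the acetyl(methyl)amino member's reaction forwards together with the fluoro member's backwards.

The fluoro member's reaction energy shifts by -0.6 kcal/mol between M06-2X/def2-TZVP and ωB97M-V/def2-TZVP; the acetyl(methyl)amino member's shifts by -1.0 kcal/mol; the difference was +10.7 kcal/mol and becomes +10.3 kcal/mol: a change of 0.4 kcal/mol.

From 238 reactions of this class 345 pairs were formed and counted: a reaction energy shifts by 0.6 kcal/mol in the median, a difference by 0.2 kcal/mol (sizes only); eight in ten differences change by 0.7 kcal/mol at most; ranking is possible at M06-2X/def2-TZVP for 197 pairs: at ωB97M-V/def2-TZVP the ranking comes out the same in 184, opposite in none, too close to call in 13; this pair is part of that count.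

If the pair is a new one of this class, no correction is applied: the difference at M06-2X/def2-TZVP is taken over at ωB97M-V/def2-TZVP, and eight times out of ten that misses by 0.7 kcal/mol or less; of the 197 ranked pairs the ranking survives in 184; the 0.2 kcal/mol of a difference compares with 0.6 kcal/mol for a reaction energy on its own: at least double; whether either level is right in itself, these counts do not say.

This pair's own difference changes by 0.4 kcal/mol between the two settings, within the rule's 0.7 kcal/mol; the fluoro member stays the lower member, at M06-2X/def2-TZVP and at ωB97M-V/def2-TZVP.

How often such an estimate holds was counted on some computed cases of the class; for further cases it may hold less often.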